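As drawn, the diene `[CH2:3]=[CH:4]/[CH:2]=[CH:9]/N(C)C` carries a dimethylamino group on C9, one end of its four-carbon chain, while the other end, C3, is an unsubstituted methylene. The partner `[CH2:7]=[CH:5]C(=O)OC` has a methyl ester group on C5 and a bare methylene at C7. In the product `COC(=O)[C@H:5]1[CH2:7][CH2:3][CH:4]=[CH:2][C@@H:9]1N(C)C` the two substituents stand on neighbouring carbons of a six-membered ring. Two bonds form, C3-C7 and C9-C5. C4-C2 rises to a double bond, and C3-C4, C2-C9 and C7-C5 each drop to a single bond. The saddle point treated in this discussion is the exo one, with the ester carbonyl group s-cis to the C7-C5 double bond, and its reacting atoms make up a ring of six.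

From the structures alone, the forecaster reasoned that the amino group pushes electron density into the diene and that the ester group draws it out of the alkene. It thought that the polarity of the two partners is paired in just the connectivity of the product, so the climb should be small for a thermal cycloaddition of neutral molecules. For the reaction energy, the forecaster argued that trading two pi bonds for two sigma bonds would release a great deal of energy. It expected some of that release to be taken back, since the amino group would end on a saturated carbon and give up its conjugation.

A convention is needed before any energy is quoted: the level is ωB97M-V/def2-TZVP//B3LYP-D3(BJ)/def2-SVP in the gas phase and the energies are given in electronic energy, unless something else is named; a barrier is counted from the separated molecules. Under that convention the calculation gives a 12.6 kcal/mol barrier in electronic energy above the separated molecules at ωB97M-V/def2-TZVP//B3LYP-D3(BJ)/def2-SVP in the gas phase. On the height of this climb, the blind forecast of 13.0 kcal/mol for the barrier in electronic energy above the separated molecules at ωB97M-V/def2-TZVP//B3LYP-D3(BJ)/def2-SVP in the gas phase was 0.4 kcal/mol too high, which counts as a hit. The energy balance of the step is a reaction energy in electronic energy between the separate, relaxed molecules of the two sides at ωB97M-V/def2-TZVP//B3LYP-D3(BJ)/def2-SVP in the gas phase that comes to -39.6 kcal/mol. The blind forecast of -36.0 kcal/mol for the reaction energy in electronic energy between the separate, relaxed molecules of the two sides at ωB97M-V/def2-TZVP//B3LYP-D3(BJ)/def2-SVP in the gas phase was 3.6 kcal/mol too high.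

The same saddle point can be quoted from another starting point. The two molecules form a complex on their way to it, and from there the computed value is a 16.4 kcal/mol barrier in electronic energy above the complex of the two partners at ωB97M-V/def2-TZVP//B3LYP-D3(BJ)/def2-SVP in the gas phase.

The second variable is the method applied to the fixed geometries. Set side by side, the barrier in electronic energy above the separated molecules in the gas phase, always with the saddle point and the minima on both sides as optimised at B3LYP-D3(BJ)/def2-SVP, comes to 4.8 kcal/mol at B3LYP-D3(BJ)/def2-SVP, 3.3 kcal/mol at PBE0-D3(BJ)/def2-SVP, 6.2 kcal/mol at PBE0-D3(BJ)/def2-TZVP, 8.5 kcal/mol at ωB97X-D/def2-SVP and 12.6 kcal/mol at ωB97M-V/def2-TZVP. Against the level of the geometry itself, going from B3LYP-D3(BJ)/def2-SVP to PBE0-D3(BJ)/def2-SVP//B3LYP-D3(BJ)/def2-SVP, in electronic energy in the gas phase, lowers the barrier, counted from the separated molecules, by 1.5 kcal/mol. With the triple-zeta basis, going from B3LYP-D3(BJ)/def2-SVP to PBE0-D3(BJ)/def2-TZVP//B3LYP-D3(BJ)/def2-SVP, in electronic energy in the gas phase, raises the barrier, counted from the separated molecules, by 1.4 kcal/mol. For the range-separated functional, going from B3LYP-D3(BJ)/def2-SVP to ωB97X-D/def2-SVP//B3LYP-D3(BJ)/def2-SVP, in electronic energy in the gas phase, raises the barrier, counted from the separated molecules, by 3.8 kcal/mol.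

What remains is the medium, treated as a continuum. For the toluene model, going from the gas phase to a conductor-like polarizable continuum model of toluene at B3LYP-D3(BJ)/def2-SVP, in electronic energy, moves the barrier, counted from the separated molecules, by 0.0 kcal/mol, which counts as about the same. For the acetonitrile model, going from the gas phase to a conductor-like polarizable continuum model of acetonitrile at B3LYP-D3(BJ)/def2-SVP, in electronic energy, moves the barrier, counted from the separated molecules, by 0.2 kcal/mol, which counts as about the same.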